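`C[C:9]1=[CH:4][C@H:6](Cl)[O:3]1`

A methyl group sits on C9 and a chlorine atom on C6 in `C[C:9]1=[CH:4][C@H:6](Cl)[O:3]1`, C4 carries one hydrogen, and O3 bridges C9 and C6. The ring as drawn has four atoms, one of them oxygen, and holds one carbon-carbon double bond. The whole change reads `C[C:9]1=[CH:4][C@H:6](Cl)[O:3]1>>C[C:9](/[CH:4]=[CH:6]/Cl)=[O:3]`. The step drawn here, read from left to right, is a four-electron ring opening of a 2H-oxete.

The drawings fix the bookkeeping. O3-C6 breaks. O3-C9 rises to a double bond, C4-C6 rises to a double bond, and C9-C4 drops to a single bond. One ring bond is lost outright, no bond forms between atoms that were apart, and the other three ring bonds stay in place and change their order. The atom that gives up O3 is the one bearing chlorine, and the atom that keeps O3 is the one bearing the methyl group. The open-chain product thus has a carbonyl group at C9 and chlorine on the alkene carbon C6.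

How far has O3-C6 opened at the saddle point, and how do the three other bonds stand there? The optimised geometries show an O3-C6 distance of 1.46 Å at the reactant end of the path and an O3-C6 distance of 1.94 Å at the transition state. Bond orders are Wiberg bond orders in the IAO basis and charges are IAO charges, at B3LYP-D3(BJ)/def2-SVP. At the saddle point the oxygen atom carries O3-C6 with a bond order of 0.51 at the transition state and O3-C9 with a bond order of 1.35. On the carbon side stand C4-C6 with a bond order of 1.26 and C9-C4 with a bond order of 1.45. O3-C6 has made 47% of its change in bond order, and the transition state is central.

Does charge collect on O3 or on C6 as the bond between them opens? The oxygen end shows a charge of -0.38 e on O3 at the reactant end of the path and a charge of -0.43 e on O3 at the transition state. The carbon end shows a charge of 0.12 e on C6 at the reactant end of the path and a charge of 0.05 e on C6 at the transition state.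

Does an intermediate interrupt the way from ring to open chain? The path runs in one stage.

How high is the pass, and where does the step end? What follows is free energy (harmonic, 1 M) at ωB97M-V/def2-TZVP on geometries from B3LYP-D3(BJ)/def2-SVP in the gas phase wherever nothing else is named, with each barrier counted from the reactant at its lowest located minimum. The calculation places the saddle point at a barrier of 21.7 kcal/mol in free energy (harmonic, 1 M) above the reactant at its lowest located minimum at ωB97M-V/def2-TZVP//B3LYP-D3(BJ)/def2-SVP in the gas phase. For the two ends of the step it finds a reaction energy in free energy (harmonic, 1 M) between the separate, relaxed molecules of the two sides at ωB97M-V/def2-TZVP//B3LYP-D3(BJ)/def2-SVP in the gas phase that comes to -25.0 kcal/mol.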